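Let us start with the ring of atoms in which the bonds change: at the saddle point the reacting atoms form a ring of four carbons, and the forming bond also closes a ring of three through the nitrogen. Here is the whole step on the board, `C[c:1]1[nH][c:3](O)[cH:6][cH:7]1>>C[C@:1]12N[C@@:3]1(O)[CH:6]=[CH:7]2`. The reactant `C[c:1]1[cH:7][cH:6][c:3](O)[nH]1` is a five-membered ring with one nitrogen, a methyl group on C1 and a hydroxyl group on C3, and both of these carbons are bonded to the ring nitrogen. C6 and C7 each carry a hydrogen and make up the remaining side of the ring.

What has to happen to reach `C[C@@:1]12[CH:7]=[CH:6][C@:3]1(O)N2`? C3-C1 forms, straight across the ring. That single new bond divides the old ring in two: C1, C3 and the nitrogen now make a three-membered ring, and C1, C3, C6 and C7 a four-membered one, fused along the new bond. C3-C6 drops to a single bond, C1-C7 drops to a single bond, and C6-C7 rises to a double bond. C1 and C3 end up with four single bonds each.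

So we have our questions. How high is the climb to this saddle point, what does the product cost against the reactant, and how much does each number move when we change the level while keeping the same optimised structures?

We need a convention now: unless something else is named, an energy here is an electronic energy at B3LYP-D3(BJ)/def2-SVP in the gas phase, and a barrier is counted from the minimum at the reactant end of the path. At the geometry's own level the calculation gives a barrier of 104.7 kcal/mol in electronic energy above the minimum at the reactant end of the path at B3LYP-D3(BJ)/def2-SVP in the gas phase. For the two ends of the path it gives a reaction energy in electronic energy between the minima at the two ends of the path at B3LYP-D3(BJ)/def2-SVP in the gas phase that comes to 80.0 kcal/mol.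

We begin the tour of levels with the closest relative by name. There we find a barrier of 105.1 kcal/mol in electronic energy above the minimum at the reactant end of the path at B3LYP/def2-SVP//B3LYP-D3(BJ)/def2-SVP in the gas phase. On the correction itself, at B3LYP-D3(BJ)/def2-SVP, in electronic energy, the D3(BJ) dispersion term moves the barrier, counted from the minimum at the reactant end of the path, by 0.4 kcal/mol, which counts as about the same.

Next level on the list. The calculation gives a barrier of 103.5 kcal/mol in electronic energy above the minimum at the reactant end of the path at M06-2X/def2-TZVP//B3LYP-D3(BJ)/def2-SVP in the gas phase. Against our starting point, in electronic energy in the gas phase, the change from B3LYP-D3(BJ)/def2-SVP to M06-2X/def2-TZVP//B3LYP-D3(BJ)/def2-SVP lowers the barrier, counted from the minimum at the reactant end of the path, by 1.2 kcal/mol. The product side comes with a reaction energy in electronic energy between the minima at the two ends of the path at M06-2X/def2-TZVP//B3LYP-D3(BJ)/def2-SVP in the gas phase that comes to 74.3 kcal/mol.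

One level remains. It yields a barrier of 102.2 kcal/mol in electronic energy above the minimum at the reactant end of the path at ωB97M-V/def2-TZVP//B3LYP-D3(BJ)/def2-SVP in the gas phase, and beside that a reaction energy in electronic energy between the minima at the two ends of the path at ωB97M-V/def2-TZVP//B3LYP-D3(BJ)/def2-SVP in the gas phase that comes to 73.1 kcal/mol. As for the shift, in electronic energy in the gas phase, the change from B3LYP-D3(BJ)/def2-SVP to ωB97M-V/def2-TZVP//B3LYP-D3(BJ)/def2-SVP lowers the barrier, counted from the minimum at the reactant end of the path, by 2.4 kcal/mol.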